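A methyl-substituted cyclopentadiene, `C[C:6]1=[CH:4]C[CH:5]=[CH:3]1`, and acetaldehyde, `C[CH:8]=[O:9]`, can join in four ways. In each, the two ends of the diene, C4 and C5, are tied to the two atoms of the carbonyl group, C8 and O9, and the reacting atoms form a ring of six at the transition state. The diene ends are unlike. C4 is bonded to C6, the carbon that bears the methyl group, whereas C5 is bonded to C3, which bears only hydrogen. The aldehyde is unlike at its ends as well, so two orientations arise. In the meta orientation C4-C8 forms and C5-O9 forms, as in `C[C:6]1=[CH:4]C[CH:5]=[CH:3]1.C[CH:8]=[O:9]>>C[C:6]1=[CH:3][C@@H:5]2C[C@H:4]1[C@H:8](C)[O:9]2`. In the para orientation the aldehyde is turned round: C5-C8 forms and C4-O9 forms, as in `C[C:6]1=[CH:4]C[CH:5]=[CH:3]1.C[CH:8]=[O:9]>>C[C:6]1=[CH:3][C@H:5]2C[C@@H:4]1[O:9][C@@H:8]2C`. Each orientation comes in an endo and an exo shape, which lead to products that differ in configuration: `C[C:6]1=[CH:3][C@@H:5]2C[C@H:4]1[C@H:8](C)[O:9]2` for endo meta, `C[C:6]1=[CH:3][C@H:5]2C[C@@H:4]1[O:9][C@@H:8]2C` for exo para, `C[C:6]1=[CH:3][C@@H:5]2C[C@H:4]1[O:9][C@@H:8]2C` for endo para and `C[C:6]1=[CH:3][C@H:5]2C[C@@H:4]1[C@H:8](C)[O:9]2` for exo meta. All four products are bicyclic ethers that keep one double bond in the ring, between C3 and C6. The remaining changes are common to the four paths. The two double bonds of the diene drop to single bonds, and C8-O9 drops to a single bond. Three questions are open. How far has each new bond come at the saddle point? How is the charge spread over the four atoms that join? How high does each path stand above the common starting point?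

For the bonds and charges, by bond order is meant the Wiberg bond order in the IAO basis, by charge the IAO charge, at B3LYP-D3(BJ)/def2-SVP. On the first path, C4-C8 stands at 54% of its change in bond order at the transition state of the endo meta path, and C5-O9 stands at 36% of its change in bond order. In the calculation, at the transition state of the endo meta path, C4-C8 is further along than C5-O9. The atoms that join there are C4 with a charge of -0.15 e at the transition state of the endo meta path, C8 with a charge of 0.16 e and O9 with a charge of -0.48 e. With the aldehyde turned round and the shape changed, C5-C8 stands at 53% of its change in bond order at the transition state of the exo para path, and C4-O9 stands at 36% of its change in bond order. Its carbonyl oxygen is found as O9 with a charge of -0.48 e. For the third path, C5-C8 stands at 53% of its change in bond order at the transition state of the endo para path, and C4-O9 stands at 37% of its change in bond order. For the fourth, C4-C8 stands at 54% of its change in bond order at the transition state of the exo meta path, and C5-O9 stands at 34% of its change in bond order. Here too, C4-C8 is further along than C5-O9 at the transition state of the exo meta path. As to the place of the saddle point along the way, the transition state is central in all four paths.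

Now the energies, for which the level is ωB97M-V/def2-TZVP//B3LYP-D3(BJ)/def2-SVP in the gas phase and the energies are given in electronic energy, unless something else is named; a barrier is counted from the separated molecules. The first path has a barrier on the endo meta path of 20.4 kcal/mol in electronic energy above the separated molecules at ωB97M-V/def2-TZVP//B3LYP-D3(BJ)/def2-SVP in the gas phase. What does turning the aldehyde round do to this number? With the endo shape kept, from the endo meta path to the endo para path the barrier in electronic energy above the separated molecules at ωB97M-V/def2-TZVP//B3LYP-D3(BJ)/def2-SVP in the gas phase goes up by 1.5 kcal/mol, from 20.4 kcal/mol to 21.9 kcal/mol. With the shape changed as well, from the endo meta path to the exo para path the barrier in electronic energy above the separated molecules at ωB97M-V/def2-TZVP//B3LYP-D3(BJ)/def2-SVP in the gas phase goes up by 2.7 kcal/mol, from 20.4 kcal/mol to 23.1 kcal/mol. Within the para orientation, the barrier in electronic energy above the separated molecules at ωB97M-V/def2-TZVP//B3LYP-D3(BJ)/def2-SVP in the gas phase on the exo para path, 23.1 kcal/mol, is higher than that on the endo para path, 21.9 kcal/mol. Between the two exo shapes, the barrier in electronic energy above the separated molecules at ωB97M-V/def2-TZVP//B3LYP-D3(BJ)/def2-SVP in the gas phase on the exo meta path, 21.4 kcal/mol, is lower than that on the exo para path, 23.1 kcal/mol. Over the whole set, the highest barrier in electronic energy above the separated molecules at ωB97M-V/def2-TZVP//B3LYP-D3(BJ)/def2-SVP in the gas phase in the series is 23.1 kcal/mol, on the exo para path. The computed barriers span a range of 2.7 kcal/mol between the lowest and the highest value of the barrier in electronic energy above the separated molecules at ωB97M-V/def2-TZVP//B3LYP-D3(BJ)/def2-SVP in the gas phase in the series.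

Do the products tell the four paths apart? The computed values stand as follows, in rising order of the reaction energy in electronic energy between the separate, relaxed molecules of the two sides at ωB97M-V/def2-TZVP//B3LYP-D3(BJ)/def2-SVP in the gas phase: the endo meta path, -11.9 kcal/mol, and the endo para path, -11.7 kcal/mol, and the exo meta path, -11.7 kcal/mol, and the exo para path, -11.5 kcal/mol, about the same.

What remains is the pair of meta paths, which make the same two bonds and differ in shape alone. For these two, the barrier in electronic energy above the separated molecules at ωB97M-V/def2-TZVP//B3LYP-D3(BJ)/def2-SVP in the gas phase of the exo meta path and that of the endo meta path lie 1.0 kcal/mol apart, which counts as about the same. At the level of the geometries themselves, the endo shape shows a barrier on the endo meta path of 16.9 kcal/mol in electronic energy above the separated molecules at B3LYP-D3(BJ)/def2-SVP in the gas phase. The exo shape shows a barrier on the exo meta path of 17.9 kcal/mol in electronic energy above the separated molecules at B3LYP-D3(BJ)/def2-SVP in the gas phase. On the verdict, the endo meta path and the exo meta path lie too close to name a winner.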